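Where on its path does the saddle point of this step lie, and does the step go with its class?

Let us begin with the drawing and with what sits on the reacting atoms: `C[C:1]1=[C:4](C=O)[C@@H:8]2[C:5](=O)[O:2][C@H:7]1[CH:10]=[CH:9]2>>O=[C:5]=[O:2].C[c:1]1[cH:7][cH:10][cH:9][cH:8][c:4]1C=O`. On the left stands a single bicyclic molecule. C1 carries a methyl group, and C4, its partner in the double bond C4-C1, carries a formyl group, so the two substituents stand side by side on one alkene bridge. C7 and C8 are the bridgeheads, and each bears one hydrogen. C7 is joined to C1, C10 and O2, while C8 is joined to C4, C9 and C5. The methyl-bearing carbon is therefore next to C7, and the formyl-bearing carbon is next to C8. Three bridges of two atoms each run between C7 and C8. One is C1 and C4 with their substituents. The second is C9 and C10, joined by a double bond, and each of these two carbons bears one hydrogen. The third is the ester link: C5 is a carbonyl carbon with its oxygen drawn double, and it is tied to the ring oxygen O2.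

The step drawn here, read from left to right, is a retro-Diels-Alder loss of carbon dioxide from the bicyclic adduct of a 2-pyrone and an alkyne.

Now read across the arrow. Two bonds break, C8-C5 and C7-O2, in the same step. Each of them ties a bridgehead to the ester link, so that link comes away whole. O2-C5 rises to a double bond, and C5 leaves with its two oxygens, O2 and the carbonyl oxygen, both drawn double to it. The other product on the right has a six-membered benzene ring. Its carbons run in the order C1, C7, C10, C9, C8, C4. The methyl group stays on C1 and the formyl group stays on C4, and these two carbons remain neighbours. C7, C8, C9 and C10 each keep their one hydrogen. The bonds C8-C9, C8-C4, C10-C7 and C7-C1, drawn single on the left, stand in the benzene ring on the right, and so do C4-C1 and C9-C10, drawn double on the left. Where the saddle point lies between these two ends is a question for the calculation.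

At B3LYP-D3(BJ)/def2-SVP in the gas phase: electronic energies, counted from the minimum at the reactant end of the path; a bond's progress is the share made of its change in Wiberg bond order between the path's two ends. 16.3 kcal/mol is the barrier, -51.6 kcal/mol the reaction energy. The saddle point has C8-C5 at 1.75 Å (bond order 0.64) and C7-O2 at 1.94 Å (bond order 0.44). At the saddle point the two breaking bonds have come 40% of their way on the mean; its class, 372 steps computed alike, has a median of 39%, with eight of ten from 36% to 41%: this step lies at the upper edge of that span, within a point of its end. Halved at the median of their reaction energies, -53.4 kcal/mol, these steps show a median of 39% at the saddle points of the more downhill half and of 39% in the other half: within a point of each other: in this class the two halves do not part; this step is of the less downhill half. Beside two other classes computed alike, from the most downhill on, each with its median reaction energy and the median of how far the bonds have come at its saddle points: this step's own class, 372 steps: -53.4 kcal/mol, 39%; 337 steps of the kind a retro-Diels-Alder loss of dinitrogen from a 3,6-dihydropyridazine to a diene: -31.5 kcal/mol, 39%; 494 steps of the kind a retro-hetero-Diels-Alder loss of carbon dioxide from a 3,6-dihydro-2-pyranone to a diene: -0.4 kcal/mol, 53%. Over the steps of this step's class the bond in C8-C5's place is the further along at the saddle point in 0 of every 100, the one in C7-O2's place in 83; in 17 the two are level or no call can be made; in this step C7-O2 is the further along. On a next step of this step's class allow for 3 points to either side of the class's median: eight of ten or more of its steps lie within that.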